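Exam question: in `O=[C:5]1[C@@H:6]2[C@H](c3ccncc3)C[C@@H:4]([CH:7]=[CH:2]2)[O:8]1>>O=[C:5]=[O:8].c1cc([C@@H]2C[CH:4]=[CH:7][CH:2]=[CH:6]2)ccn1`, C6-C5 and C4-O8 have to break and double bonds have to be made at C6-C2, C7-C4 and O8-C5; what kind of step is this, and what is its barrier?

The step drawn here, read from left to right, is a retro-Diels-Alder loss of carbon dioxide from the bicyclic adduct of a 2-pyrone and an alkene.

The reactant `O=[C:5]1[O:8][C@@H:4]2[CH:7]=[CH:2][C@H:6]1[C@H](c1ccncc1)C2` is a bicyclic lactone with two bridgehead carbons, C6 and C4, each bearing one hydrogen. Three bridges of two atoms join them. In the lactone bridge, C5 carries the carbonyl oxygen and is bonded to C6, while O8 is bonded to C4. In the alkene bridge, C2 is bonded to C6 and C7 to C4. The third bridge is saturated: a methine carbon on C6 bears a pyridine ring, attached through the ring carbon para to the nitrogen, and a methylene carbon is bonded to C4. Any two of the bridges make a six-membered ring.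

C6-C5 joins two carbons, and C4-O8 joins a carbon to the ring oxygen of the lactone. Once these two bonds are gone, C5 leaves with both of its oxygens as the linear molecule `O=C=O`. The remaining atoms form `[CH:7]1=[CH:4]C[C@@H](c2ccncc2)[CH:6]=[CH:2]1`, a six-membered ring with two double bonds, in which C2-C7 drops to a single bond between them. In this ring, the carbon bearing the pyridine ring stands between C6 and the methylene carbon, and the methylene carbon is bonded to C4.

Barriers are told in electronic energy, at B3LYP-D3(BJ)/def2-SVP; every structure stays as optimised in the gas phase; a solvent model changes the energy alone; as its zero a barrier has the reactant at its lowest located minimum.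

The barrier of this step is 32.0 kcal/mol in the gas phase, 30.0 kcal/mol in a conductor-like polarizable continuum model of acetonitrile, a shift of -2.0 kcal/mol with the change of medium.

Among the steps counted for the class, 400 in all, the shift of the barrier has -1.8 kcal/mol as its median and -2.4 kcal/mol to -0.8 kcal/mol as the span of eight in ten; this step, itself counted, lies within that span.

Should a further step of the class come up, the estimate of the barrier in the conductor-like model of acetonitrile is the value in the gas phase less 1.8 kcal/mol; the margin on that is 1.0 kcal/mol, the span's greatest distance from the median; no error of a continuum model is in that margin, only the spread of the shift; more than half of the median shift is margin here (1.0 kcal/mol of 1.8 kcal/mol): the direction carries to a further step, the size much less so.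

Taking this step as the case, 32.0 kcal/mol less 1.8 kcal/mol is 30.2 kcal/mol; the calculation in the conductor-like model of acetonitrile gives 30.0 kcal/mol; the two lie 0.2 kcal/mol apart, inside the margin; had nothing been taken off, 2.0 kcal/mol would lie between the two. With the geometries unchanged, a better level, ωB97M-V/def2-TZVP, gives this step a gas-phase barrier of 39.2 kcal/mol.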